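Which bonds have to be made and broken in `N[C:1]1([OH:2])C[CH:3]1O.C[CH:6]=[O:5]>>C[CH:6]([OH:5])[CH:3](O)C[C:1](N)=[O:2]`, and what does the barrier of this step come to?

C3-C6 and O5-H2 have to be made, and C3-C1 and O2-H2 have to be broken. The steps of one class all share one pattern of changing bonds between the same elements; in this step a carbon-carbon bond forms, a hydrogen-oxygen bond forms, a carbon-carbon bond breaks, a hydrogen-oxygen bond breaks, a carbon-oxygen single bond becomes a double bond and a carbon-oxygen double bond becomes a single bond; the members are steps that start from two molecules, taken from a public data set and computed anew. Membership goes by the changing bonds and by which of them share an atom, not by what else the molecules bear; the largest member has 10 non-hydrogen atoms.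

Now to your two molecules, both neutral as drawn. One of them, `N[C:1]1([OH:2])C[CH:3]1O`, is a three-membered carbon ring made up of C1, C3 and a methylene carbon bonded to both. C1 bears an amino group and the hydroxyl group that holds O2 and H2. C3 bears a hydrogen and another hydroxyl group, so each end of C3-C1 carries an oxygen. The partner, `C[CH:6]=[O:5]`, is acetaldehyde: C6 bears a methyl group and a hydrogen and is double-bonded to O5. C3-C1 is a side of the three-membered ring, so its loss opens that ring. C1-O2 rises to a double bond, and C6-O5 drops to a single bond. At the saddle point the reacting atoms form a ring of six atoms. The product, `C[CH:6]([OH:5])[CH:3](O)C[C:1](N)=[O:2]`, is an open chain whose new carbon-carbon bond is C3-C6. In it C6 bears a new hydroxyl group, made of O5 and the former H2, and C1 is the carbonyl carbon of a primary amide.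

Measured from the separated molecules, the two barriers share one level, B3LYP-D3(BJ)/def2-SVP, which also gave geometries and harmonic frequencies; each gas counts as ideal, 1 atm, 298.15 K; in this class two molecules meet at the saddle point. To the electronic barrier are added the changes in zero-point energy and thermal enthalpy and the entropy term, which is minus the temperature times the change in entropy. For this step the calculation gives 11.8 kcal/mol in electronic energy and 25.3 kcal/mol in free energy: its correction is +13.5 kcal/mol. Two molecules become one unit at the saddle point, so free motion turns into vibration: the entropy term alone comes to +13.7 kcal/mol. Among 109 steps of this class the correction runs from +9.4 kcal/mol to +12.7 kcal/mol in four cases of five, with +10.8 kcal/mol as its median; the step told here lies over that range. With 10.8 kcal/mol added, the electronic barrier met the barrier in free energy within 1.9 kcal/mol in at least four of five counted steps; the same serves for a further step of the class. For this step the sum is 22.6 kcal/mol, the computed barrier 25.3 kcal/mol: a gap of 2.7 kcal/mol, outside the margin.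

How often such an estimate holds was counted on some computed cases of the class; for further cases it may hold less often.

This step's electronic barrier is better taken from ωB97M-V/def2-TZVP, which on the same geometries gives 21.6 kcal/mol.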